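On seeing `c1ccn[c:2](c1Nc1c(c(ncn1)O[C@@H]1[C@@H]2COC[C@H]1CN(C(OC1(C)CC1)=O)C2)F)[Cl:4].C[S-:6]>>c1(F)c(ncnc1O[C@H]1[C@@H]2CN(C[C@H]1COC2)C(=O)OC1(C)CC1)Nc1cccn[c:2]1[S:6]C.[Cl-:4]`, the forecaster thought of the ring nitrogen beside C2. It reasoned that this nitrogen could carry negative charge, which would make C2 the place to attack.

In kind, the step is an attack of an anionic nucleophile on an aromatic carbon that carries a halogen.

In the drawing, C2-S6 forms and C2-Cl4 breaks, and C2 sits between the ring nitrogen and the carbon that bears the amino link to the other ring.

The forecaster expected no stable addition intermediate with a soft nucleophile, a good leaving group and only one ring nitrogen to help. It pictured one transition state with sulfur and chlorine both partly bonded to C2. The neighbouring amino group should push electrons into the pyridine and make the attack a little harder. The forecaster thought the fluoropyrimidine would soak up much of that push. The forecaster judged that the acidic hydrogen on the amino nitrogen would give the bare thiolate a strong partner in the gas phase. It reasoned that this contact would hold the two reactants tightly, and that part of the hold would have to be given up as sulfur moved over C2. That loss should raise the barrier. The forecaster expected C2-Cl4 to be stretched at the saddle point, and C2-S6 should be longer there than in the product.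

In the calculation, energies are gas-phase free energy (Grimme's treatment of low modes, 298 K, 1 atm), counted from the complex of both partners. Both energies and geometries are those of OrbMol v2 (a neural network potential). For this step the climb comes out as a 9.0 kcal/mol barrier. The blind guess of 21.0 kcal/mol for the barrier turned out 12.0 kcal/mol too high. The whole step carries a reaction energy of -37.9 kcal/mol, between the path's two minima, the products lying together as one complex. Just one starting conformer and arrangement of the partners was followed.

How far have the bonds changed at the transition state? GFN2-xTB yielded the Wiberg bond orders and the charges. The saddle point shows a bond order of 0.41 for C2-S6 at the saddle point beside a bond order of 0.87 for C2-Cl4. Charge has moved as well: the methanethiolate has given up electron density at the saddle point, and the substrate has taken up electron density at the saddle point.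

On to the distances, beginning with the new carbon-sulfur contact. The optimised structure shows a C2-S6 distance of 2.36 Å at the saddle, next to C2-S6 measuring 1.77 Å at the path's product end. The blind forecast of 2.20 Å for C2-S6 in the transition structure lay 0.16 Å too short.

The carbon-chlorine bond is the other distance to read. The calculation sets C2-Cl4 measuring 1.74 Å at the start of the path beside C2-Cl4 of length 1.82 Å at the saddle point. The guess of 2.08 Å for C2-Cl4 came out 0.26 Å too long. The potential approximates ωB97M-V/def2-TZVPD. The energy of the saddle point was lowered by three tenths of a kcal/mol, to match DFT on like steps.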